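Both reactions as drawn join a substituted furan to the same aldehyde, and they differ in one group. The ethyl member is `CC[c:8]1o[cH:5][cH:7][cH:4]1.COC(=O)OC[CH:9]=[O:3]>>CC[C@:8]12O[C@H:5]([CH:7]=[CH:4]1)[C@H:9](COC(=O)OC)[O:3]2`. The methoxy member is `CO[c:8]1o[cH:5][cH:7][cH:4]1.COC(=O)OC[CH:9]=[O:3]>>COC(=O)OC[C@H:9]1[C@@H:5]2O[C@@:8](OC)([CH:4]=[CH:7]2)[O:3]1`. In each furan, C5 and C8 are the two ring carbons bonded to the ring oxygen, and the aldehyde brings its carbonyl carbon C9 and its carbonyl oxygen O3. Two bonds form, C5-C9 and C8-O3, and the ring oxygen of the furan becomes a bridge in the product. C7-C4 rises to a double bond and C9-O3 drops to a single bond. The group that varies sits on C8, an atom that gains a bond, while C5 carries a hydrogen. The chain on C9 is the same in both. The transition state of each is endo, with a ring of six reacting atoms.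

From the structures one would expect positive character to gather on C8 at the transition state. The forecaster reasoned that a methoxy group on that carbon would stabilize this charge through an oxygen lone pair. It reasoned that an ethyl group could offer only weak help by comparison. The forecaster expected the methoxy member to have the lower barrier, and it guessed a definite size for the gap.

The level is ωB97M-V/def2-TZVP//B3LYP-D3(BJ)/def2-SVP in the gas phase, the energies are given in electronic energy and a barrier is counted from the separated molecules, unless something else is named. The blind forecast that the methoxy member would have the lower barrier holds: the barrier in electronic energy above the separated molecules at ωB97M-V/def2-TZVP//B3LYP-D3(BJ)/def2-SVP in the gas phase for the ethyl member, 18.4 kcal/mol, is higher than that for the methoxy member, 11.4 kcal/mol. On the size of the difference, the blind forecast of 5.0 kcal/mol for the gap by which the methoxy member would lie below the other, both barriers taken in electronic energy above the separated molecules at ωB97M-V/def2-TZVP//B3LYP-D3(BJ)/def2-SVP in the gas phase, came out 2.0 kcal/mol too small, which counts as a hit. Stated from one member to the other, the barrier in electronic energy above the separated molecules at ωB97M-V/def2-TZVP//B3LYP-D3(BJ)/def2-SVP in the gas phase of the ethyl member lies 7.0 kcal/mol above that of the methoxy member. For comparison, the barrier in electronic energy above the separated molecules at B3LYP-D3(BJ)/def2-SVP in the gas phase for the methoxy member, 8.4 kcal/mol, is lower than that for the ethyl member, 16.3 kcal/mol.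

The varied group stands on C8. The next bond to ask about is C8-O3. By bond order is meant the Wiberg bond order in the IAO basis, at B3LYP-D3(BJ)/def2-SVP. C8-O3 at the transition state of the ethyl member, 2.06 Å, is shorter than that bond at the transition state of the methoxy member, 2.19 Å, and the share of its change in bond order that C8-O3 has made at the transition state of the methoxy member, 26%, is smaller than that at the transition state of the ethyl member, 37%. The other new bond is C5-C9, at the carbon that carries the hydrogen. C5-C9 at the transition state of the methoxy member, 1.82 Å, is shorter than that bond at the transition state of the ethyl member, 1.86 Å, while the share of its change in bond order that C5-C9 has made at the transition state of the methoxy member, 66%, and that at the transition state of the ethyl member, 64%, are about the same. Each member can then be read on its own: at the transition state of the methoxy member, C5-C9 is further along than C8-O3, and C5-C9 is further along than C8-O3 at the transition state of the ethyl member. Along the path, the transition state is central in both members. As for where the step ends, the reaction energy in electronic energy between the separate, relaxed molecules of the two sides at ωB97M-V/def2-TZVP//B3LYP-D3(BJ)/def2-SVP in the gas phase for the ethyl member, -3.7 kcal/mol, is higher than that for the methoxy member, -8.9 kcal/mol.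

How does the C8-O3 distance at the transition state go with the barrier in this pair?

In this pair the lower barrier in electronic energy above the separated molecules at ωB97M-V/def2-TZVP//B3LYP-D3(BJ)/def2-SVP in the gas phase goes with the longer C8-O3 distance at the transition state.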